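`c1(cc(C(OC)=O)c(C)o1)[C@@H]1[C@@H](Cl)[C:4]([O:7][CH2:9][CH:8]=[CH2:1])=[CH:6]O1`

The forecaster thought at once of a cyclic array of C6, C4, O7, C9, C8 and C1 on seeing this reaction: `c1(cc(C(OC)=O)c(C)o1)[C@@H]1[C@@H](Cl)[C:4]([O:7][CH2:9][CH:8]=[CH2:1])=[CH:6]O1>>[C@@H]1(O[C@H:6]([CH2:1][CH:8]=[CH2:9])[C:4](=[O:7])[C@@H]1Cl)c1oc(c(C(=O)OC)c1)C`. As drawn, the step is the Claisen rearrangement of an allyl enol ether. As drawn, C1-C6 forms and C9-O7 breaks, and in the product O7 is the ketone oxygen on C4, while C4-C6 and C1-C8 end as single bonds and C8-C9 as a double bond. What has to be known before anything can be trusted? Two things: how high the barrier is, and how long the two changing bonds are at the transition state.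

On the barrier, the forecaster reasoned that the ring oxygen on C6 would donate electron density into the enol ether. It reasoned that the neighbouring carbon with its chlorine would withdraw electron density and partly offset that effect. The forecaster assumed that the ring would hold the vinyl unit rigidly, and that little freedom would be lost beyond the allyl arm. The forecaster expected a small cost because C6 would have to pyramidalise within a five-membered ring. In the gas phase, no polar medium should stabilise charge separation. From these effects the forecaster inferred a single figure for the barrier.

On the bonds, the forecaster reasoned that a new carbonyl group and a new carbon-carbon bond should make the step clearly exothermic. It concluded that bond breaking should dominate a dissociative transition state. The forecaster expected C9-O7 to be strongly stretched and C1-C6 to remain long, and it guessed a length for each.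

What, then, stands behind these thoughts? Behind the structures and energies stands a neural network potential, OrbMol v2. Numbers mean gas-phase electronic energy, counted from the minimum on the reactant side.

What does the whole step come to? The calculation shows a reaction energy of -21.6 kcal/mol between the minima at either end. And how high is the barrier in front of it? The step has a barrier of 24.8 kcal/mol, and the blind forecast of 27.5 kcal/mol for the barrier was 2.7 kcal/mol too high. The path was traced from a single initial conformer.

What can be said of the bonds at the saddle point? GFN2-xTB yielded the Wiberg bond orders. The two drawn changes show a C1-C6 bond order of 0.30 at the transition state and a C9-O7 bond order of 0.42. On the enol side stand a C4-C6 bond order of 1.38 and an O7-C4 bond order of 1.41. On the allyl side stand a C8-C9 bond order of 1.39 and a C1-C8 bond order of 1.54.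

Do the distances say the same thing in ångström? Take the breaking bond. The reactant shows C9-O7 at 1.44 Å at the reactant end, against a C9-O7 distance of 1.92 Å in the transition state. The guess of 1.98 Å for C9-O7 proved 0.06 Å too long.

Then the forming bond. The product shows a C1-C6 separation of 1.53 Å at the end of the path, against a C1-C6 distance of 2.23 Å at the saddle. The guess of 2.35 Å for C1-C6 lay 0.12 Å too long. The potential approximates ωB97M-V with def2-TZVPD. The energy of the saddle point was lowered by three tenths of a kcal/mol, a correction fitted to DFT on related steps.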